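The forecaster could see the drawn structures, the bonds that change, the level and the medium, and it could see none of the calculation's numbers. The reaction as drawn is `[CH3:6][OH:3].COC[C:8](c1ccc(C(F)(F)F)cc1)=[O:7]>>[CH2:6]=[O:3].COC[C@@H:8](c1ccc(C(F)(F)F)cc1)[OH:7]`. As drawn, from left to right, this step is an uncatalysed transfer of two hydrogens from an alcohol to a carbonyl group. Partner A is `[CH3:6][OH:3]`, which bears H6, O3, H3 and C6, and partner B is `COC[C:8](=[O:7])c1ccc(C(F)(F)F)cc1`, which bears O7 and C8.

Read the drawing from the left. C6 carries H6 and two further hydrogens, and its oxygen O3 carries H3. C8 is the carbonyl carbon, double-bonded to O7. It also carries a methoxymethyl group and a benzene ring, and that ring bears a trifluoromethyl group opposite the point of attachment. On the right, the former H6 sits on C8 and the former H3 sits on O7. So H6-C6 and O3-H3 break, while H6-C8 and H3-O7 form. C6-O3 rises to a double bond and C8-O7 drops to a single bond, which leaves formaldehyde on one side and a secondary alcohol on the other.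

The forecaster reasoned that H6 and H3 would move in one event. It pictured this happening with no metal or acid to organise the two molecules. It judged partner A a poor source of hydride, since only a single oxygen would support the positive charge developing at C6. The forecaster thought the carbonyl would have to accept hydride at C8 and a proton at O7 at once. It expected the substituted ring and the methoxymethyl group to make C8 somewhat more electrophilic, but it judged that help to be limited. The forecaster expected the cost of bringing two molecules together to add to the electronic barrier in free energy. The forecaster reasoned that the proton shift between the two oxygens would be the softer motion. It pictured H3 as shared between O3 and O7, and it expected H3-O7 to stay the longer of the two bonds. Both hydrogens should stand roughly midway, and the forecaster concluded that the transition state would be central.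

Now to the calculation. For the energies from here on, barriers are counted from the separated molecules; unless something else is named they are given in free energy (harmonic, 1 atm), in the gas phase, at ωB97M-V/def2-TZVP//B3LYP-D3(BJ)/def2-SVP. For the balance of the two sides as drawn, the calculation has a reaction energy in free energy (harmonic, 1 atm) between the separate, relaxed molecules of the two sides at ωB97M-V/def2-TZVP//B3LYP-D3(BJ)/def2-SVP in the gas phase that comes to 6.0 kcal/mol. The climb to the saddle point is the number a chemist wants next. Counted in plain electronic energy, it comes out as a barrier of 23.6 kcal/mol in electronic energy above the separated molecules at B3LYP-D3(BJ)/def2-SVP in the gas phase. As a free energy, the climb stands at a barrier of 41.2 kcal/mol in free energy (harmonic, 1 atm) above the separated molecules at ωB97M-V/def2-TZVP//B3LYP-D3(BJ)/def2-SVP in the gas phase. The blind forecast of 38.0 kcal/mol for the barrier in free energy (harmonic, 1 atm) above the separated molecules at ωB97M-V/def2-TZVP//B3LYP-D3(BJ)/def2-SVP in the gas phase lies 3.2 kcal/mol under the calculated value.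

To see what the climb pays for, pull the saddle point apart into its two partners. Each has to be bent into the shape it holds there. The electronic distortion energy of partner B at B3LYP-D3(BJ)/def2-SVP in the gas phase, 16.5 kcal/mol, is smaller than that of partner A, 54.5 kcal/mol. Brought back together in those shapes, the partners show an electronic interaction energy of -47.3 kcal/mol between the two distorted partners at the transition state at B3LYP-D3(BJ)/def2-SVP in the gas phase. The orbitals can be looked at in the same spirit, one partner's filled level against the other's empty one. The calculation places the HOMO of partner A at -7.3 eV at B3LYP-D3(BJ)/def2-SVP and the LUMO of partner B at -2.3 eV at B3LYP-D3(BJ)/def2-SVP. Across the two pairings, the gap from the HOMO of partner B to the LUMO of partner A at B3LYP-D3(BJ)/def2-SVP, 8.4 eV, is larger than the gap from the HOMO of partner A to the LUMO of partner B at B3LYP-D3(BJ)/def2-SVP, 5.0 eV.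

Now to the geometry of the saddle point. The optimised structure has a single imaginary frequency of 1427i cm-1, and the path has a single stage. Take H3 next, caught between the two oxygens. Its new bond to O7 appears as H3-O7 at 1.14 Å at the transition state. The forecast of 1.30 Å for H3-O7 is 0.16 Å longer than the calculated value. On the old bond to O3, the stretch runs from O3-H3 at 0.97 Å at the reactant end of the path to O3-H3 at 1.24 Å at the transition state. The forecast of 1.10 Å for O3-H3 is 0.14 Å shorter than the calculated value. H6 moves between two carbons, and the structure holds it at H6-C6 at 1.34 Å and H6-C8 at 1.36 Å.

The next question is how far each bond has come. For that question, bond orders are Wiberg bond orders in the IAO basis and charges are IAO charges, at B3LYP-D3(BJ)/def2-SVP. On the two new bonds to hydrogen, the bond order of H6-C8 at the transition state, 0.45, and that of H3-O7, 0.49, are about the same. The bond order of H6-C6 at the transition state, 0.47, is larger than that of O3-H3, 0.38. The two carbon-oxygen bonds show C6-O3 with a bond order of 1.36 at the transition state and C8-O7 with a bond order of 1.25. Reckoned as a share of the whole change, at the transition state, H6-C6 and H6-C8 are about equally far along, and at the transition state, H3-O7 and O3-H3 are about equally far along. On average the four forming and breaking bonds stand at 53% of their change in bond order at the transition state. The blind forecast that the transition state would be central holds: the transition state is central.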